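I start with the forecaster and its first look at the structures. This is what it saw: `C[C@@H:2]1[CH:7]=[C:1](c2ccccn2)[CH2:5][C:8](=O)[O:4]1>>C/[CH:2]=[CH:7]\[C:1](c1ccccn1)=[CH2:5].O=[C:8]=[O:4]`. The forecaster thought of a six-membered ring that should fall apart into a conjugated diene and carbon dioxide.

I read the ring myself, atom by atom. O4 is joined to C2, and C2 bears the methyl group. C2 is joined to C7. C7 is double-bonded to C1, and C1 bears the pyridyl group. C1 is joined to the methylene carbon C5. C5 is joined to the ester carbon C8, and C8 closes the ring at O4. That makes six ring atoms.

Two bonds break: C5-C8 and C2-O4. C8 leaves with O4 and its carbonyl oxygen, and those three atoms are the carbon dioxide. C5-C1 rises to a double bond. C7-C2 rises to a double bond. C1-C7 drops to a single bond. O4-C8 rises to a double bond. The methyl group stays on C2. The pyridyl group stays on C1.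

The step drawn here, read from left to right, is a retro-hetero-Diels-Alder loss of carbon dioxide from a 3,6-dihydro-2-pyranone to a diene.

Now the forecaster's reasoning, step by step. The forecaster reasoned that the methyl group on C2 should stabilize positive character as C2-O4 stretches. It expected the oxygen to be the better leaving partner. The forecaster reasoned that the pyridyl group on C1 should accept electron density as C5 becomes an alkene carbon. It expected this to help C5-C8 loosen. The forecaster argued that two sigma bonds must be largely broken before the new pi bonds and the carbon dioxide pi system pay back. It reasoned that an open-chain diene would bring no extra reward. The forecaster thought that conjugation of the new diene with the pyridyl ring should soften the barrier somewhat. The methyl substitution should do the same. The forecaster judged that the transition state should be central, since the electronic reaction energy should be uphill.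

That is the forecast. I go through it in a fixed order: geometry, then bonding, then energy.

The saddle point comes with a single imaginary frequency of 443i cm-1. I look at that motion. Of the stretching of the two breaking bonds in the imaginary mode, C5-C8 makes up 46%.

Now C5-C8. The path starts at a C5-C8 distance of 1.52 Å at the reactant end of the path and reaches a C5-C8 distance of 1.72 Å at the transition state. The forecast of 2.30 Å for C5-C8 came out 0.58 Å too long.

Next, C2-O4. Here the path starts at a C2-O4 distance of 1.44 Å at the reactant end of the path and reaches a C2-O4 distance of 2.30 Å at the transition state. The forecast of 2.05 Å for C2-O4 came out 0.25 Å too short.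

Distances are settled. I turn to the bonding. The charges are IAO charges and the bond orders are of Wiberg's kind, in the IAO basis, at B3LYP-D3(BJ)/def2-SVP.

I take the two breaking bonds as a pair. The optimised saddle point has a bond order of 0.67 for C5-C8 at the transition state and a bond order of 0.22 for C2-O4. On the diene side it has a bond order of 1.21 for C5-C1, a bond order of 1.46 for C7-C2 and a bond order of 1.40 for C1-C7. In the departing carbon dioxide it has a bond order of 1.51 for O4-C8.

How far has each breaking bond come? C5-C8 has made 31% of its change in bond order. Then the partner: C2-O4 has made 75% of its change in bond order. The two breaking bonds have made 53% of their change in bond order on average. The blind forecast that the transition state would be central holds: the transition state is central.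

Energy is the one thing left. Unless something else is named, an energy here is an electronic energy at PBE0-D3(BJ)/def2-TZVP on geometries from B3LYP-D3(BJ)/def2-SVP in the gas phase, and a barrier is counted from the reactant at its lowest located minimum.

I begin with the two ends of the step. The calculation gives a reaction energy of 10.9 kcal/mol in electronic energy between the separate, relaxed molecules of the two sides at PBE0-D3(BJ)/def2-TZVP//B3LYP-D3(BJ)/def2-SVP in the gas phase.

Now a look at the medium. Going from the gas phase to a conductor-like polarizable continuum model of acetonitrile at B3LYP-D3(BJ)/def2-SVP, in electronic energy, lowers the barrier, counted from the reactant at its lowest located minimum, by 3.1 kcal/mol.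

Then the top of the climb, level by level. Keeping the structures of the saddle point and of the minima on both sides as B3LYP-D3(BJ)/def2-SVP gave them, the barrier in electronic energy above the reactant at its lowest located minimum in the gas phase is 42.0 kcal/mol at B3LYP-D3(BJ)/def2-SVP, 48.0 kcal/mol at M06-2X/6-311+G(d,p), 49.4 kcal/mol at M06-2X/def2-TZVP, 48.0 kcal/mol at ωB97M-V/def2-TZVP and 44.9 kcal/mol at PBE0-D3(BJ)/def2-TZVP. The blind forecast of 40.0 kcal/mol for the barrier in electronic energy above the reactant at its lowest located minimum at PBE0-D3(BJ)/def2-TZVP//B3LYP-D3(BJ)/def2-SVP in the gas phase came out 4.9 kcal/mol too low.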